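`Fc1ccc([C:9]2=[C:4](Cl)[C:1](=[O:2])[C:3](=[O:10])[O:8]2)cc1>>[O+:10]#[C-:3].Fc1ccc([C:9](=[O:8])[C:4](Cl)=[C:1]=[O:2])cc1`

`Cl[C:9]1=[C:4](Cl)[C:1](=[O:2])[C:3](=[O:10])[O:8]1>>[O+:10]#[C-:3].Cl[C:9](=[O:8])[C:4](Cl)=[C:1]=[O:2]`

The two reactions shown share their class: either one, taken from left to right as drawn, is a loss of carbon monoxide from a furan-2,3-dione to an alpha-oxoketene.

In the 4-fluorophenyl member and the chloro member alike, the left-hand side is one molecule: a five-membered ring of O8, C3, C1, C4 and C9, with O10 on C3, O2 on C1, a chlorine on C4 and a double bond between C4 and C9. The right-hand side of each is two molecules. One is carbon monoxide, made of C3 and O10; the other is an open chain in which C9 bears O8 and is joined to C4, and C4 is joined to C1, which bears O2. The bonds O8-C3 and C3-C1 break, so the ring is gone and C3 is bonded to O10 alone. No atoms become bonded that are unbonded on the left-hand side. O8-C9 rises to a double bond, C1-C4 rises to a double bond, and C4-C9 drops to a single bond, while C3-O10, drawn double on the left-hand side, is drawn triple on the right-hand side.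

The one group changed is the group on C9: a 4-fluorophenyl group in the 4-fluorophenyl member, a chlorine atom in the chloro member. On the left-hand side it sits on a ring atom whose bonds to O8 and C4 both change, and that atom is next to O8, an end of the broken O8-C3. On the right-hand side it sits on C9 of the open chain, the carbonyl carbon bearing O8.

Reactants and products keep their gas-phase structures, and the solvent model is applied to these in a single-point calculation; right-hand side less left-hand side, taken between the separate, relaxed molecules of the two sides: that is either member's reaction energy; reaction energies are ranked with their signs, the more negative being the lower, and not ranked at 1.0 kcal/mol or less apart; only the medium changes; the reaction energies stay electronic and at B3LYP-D3(BJ)/def2-SVP.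

In the gas phase, 29.0 kcal/mol is computed as the reaction energy of the 4-fluorophenyl member, 11.8 kcal/mol as that of the chloro member: a difference of 17.2 kcal/mol, and the chloro member lies lower.

The 4-fluorophenyl member's reaction energy in a conductor-like polarizable continuum model of acetonitrile amounts to 31.2 kcal/mol, the chloro member's to 13.3 kcal/mol; the two differ by 17.9 kcal/mol, with the chloro member the lower.

The chloro member's reaction energy less the 4-fluorophenyl member's equals the energy of an exchange on paper, in which the chloro member's reaction runs forwards and the 4-fluorophenyl member's backwards.

The step from the gas phase to the conductor-like model of acetonitrile changes the reaction energy of the 4-fluorophenyl member by +2.2 kcal/mol and that of the chloro member by +1.5 kcal/mol: the difference goes from -17.2 kcal/mol to -17.9 kcal/mol, a change of 0.7 kcal/mol.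

Within the class (341 counted pairs from 235 reactions), this change of medium shifts a reaction energy by 1.7 kcal/mol and the difference within a pair by 0.4 kcal/mol, median sizes; in eight pairs out of ten the difference changes by at most 1.0 kcal/mol; ranking is possible in the gas phase for 196 pairs: in the conductor-like model of acetonitrile the ranking comes out the same in 185, opposite in 1, too close to call in 10; this pair was itself counted.

For one more pair from the class, the difference in the gas phase serves as the estimate in the conductor-like model of acetonitrile, to within 1.0 kcal/mol eight times out of ten; of the 196 ranked pairs the ranking survives in 185; single reaction energies are shifted at least twice as much, 1.7 kcal/mol against 0.4 kcal/mol in the median; what is measured is the change of medium, not the error of the continuum model.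

Held against that rule, this pair's difference changes by 0.7 kcal/mol, within the rule's 1.0 kcal/mol; and the chloro member keeps the lower reaction energy from the gas phase to the conductor-like model of acetonitrile.

How often such an estimate holds was counted on some computed cases of the class; for further cases it may hold less often.

With the geometries unchanged, a better level, ωB97M-V/def2-TZVP, gives gas-phase reaction energies of +20.5 kcal/mol for the 4-fluorophenyl member and +6.9 kcal/mol for the chloro member.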